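Look first at what you can read off the two molecules as drawn, `O=[C:4]1[CH:6]=[C:5](c2ccccc2)[C@H:3]1C1OCCO1` and `O=[C:4]1[CH:6]=[C:5](c2ccccc2)[C@H:3]1c1cccnc1`. Each has a four-membered ring with a ketone carbonyl and one ring double bond. Going round the ring, you meet the carbonyl carbon C4, then C6, then C5 with its phenyl group, then the saturated carbon C3. What differs? Only the group on C3: a 1,3-dioxolan-2-yl group in one member, a 3-pyridyl group in the other.

Where does that group sit relative to the reaction? Compare the rings with the open products, `O=[C:4]=[CH:6]/[C:5](=[CH:3]/C1OCCO1)c1ccccc1` and `O=[C:4]=[CH:6]/[C:5](=[CH:3]/c1cccnc1)c1ccccc1`. The C4-C3 bond breaks, C4-C6 rises to a double bond, C5-C3 rises to a double bond, and C6-C5 drops to a single bond. The changed group stands directly on a reacting atom, one that loses its bond to C4.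

What might a chemist make of that from the structures alone? The forecaster pictured C3 moving from tetrahedral toward planar as a new double bond took shape. The forecaster reasoned that a group able to conjugate with that bond would stabilise the transition state. The forecaster argued that the 3-pyridyl ring could line up with the forming double bond and extend the conjugation into the ring. The forecaster judged that the saturated 1,3-dioxolan-2-yl group would have no pi system to offer and would do little for a carbon gaining p-character. The forecaster expected the 3-pyridyl member to have the lower barrier. The forecaster guessed a size for the gap as well.

Unless something else is named, an energy here is an electronic energy at ωB97M-V/def2-TZVP on geometries from B3LYP-D3(BJ)/def2-SVP in the gas phase, and a barrier is counted from the minimum at the reactant end of the path. First, the order of the two members: the blind forecast that the 3-pyridyl member would have the lower barrier holds: the barrier in electronic energy above the minimum at the reactant end of the path at ωB97M-V/def2-TZVP//B3LYP-D3(BJ)/def2-SVP in the gas phase for the 1,3-dioxolan-2-yl member, 28.6 kcal/mol, is higher than that for the 3-pyridyl member, 24.5 kcal/mol. The blind forecast of 3.0 kcal/mol for the gap by which the 3-pyridyl member would lie below the other, both barriers taken in electronic energy above the minimum at the reactant end of the path at ωB97M-V/def2-TZVP//B3LYP-D3(BJ)/def2-SVP in the gas phase, came out 1.1 kcal/mol too small, which counts as a hit. Going from the 1,3-dioxolan-2-yl group to the 3-pyridyl group on C3, the barrier in electronic energy above the minimum at the reactant end of the path at ωB97M-V/def2-TZVP//B3LYP-D3(BJ)/def2-SVP in the gas phase of the 3-pyridyl member lies 4.1 kcal/mol below that of the 1,3-dioxolan-2-yl member.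

Now turn to the two transition states and take them atom by atom, beginning where the group was changed. Charges are IAO charges and bond orders are Wiberg bond orders in the IAO basis, at B3LYP-D3(BJ)/def2-SVP. What charge sits on C3, the carbon that carries the group? The charge on C3 at the transition state of the 3-pyridyl member, -0.24 e, is more positive than that at the transition state of the 1,3-dioxolan-2-yl member, -0.27 e. Next, go to the far end of the breaking bond. What does C4 carry there? The charge on C4 at the transition state of the 1,3-dioxolan-2-yl member, 0.39 e, and that at the transition state of the 3-pyridyl member, 0.40 e, are about the same.

Where on the path does each saddle point stand, between the closed ring and the open form? The transition state is central in both members. Then the end of the step: how much energy lies between each closed ring and its open product? The reaction energy in electronic energy between the minima at the two ends of the path at ωB97M-V/def2-TZVP//B3LYP-D3(BJ)/def2-SVP in the gas phase for the 3-pyridyl member, 2.3 kcal/mol, is lower than that for the 1,3-dioxolan-2-yl member, 6.6 kcal/mol.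

Finally, here is a second pair of barriers for you to set beside the first. The 1,3-dioxolan-2-yl member has a barrier of 26.6 kcal/mol in electronic energy above the minimum at the reactant end of the path at B3LYP-D3(BJ)/def2-SVP in the gas phase for the 1,3-dioxolan-2-yl member. The 3-pyridyl member comes to a barrier of 20.0 kcal/mol in electronic energy above the minimum at the reactant end of the path at B3LYP-D3(BJ)/def2-SVP in the gas phase for the 3-pyridyl member.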